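Shown the two structures, the forecaster thought of a ketene adding across an aldehyde. Partner A is `C[CH:8]=[C:5]=O`, which bears C5 and C8, and partner B is `[O:7]=[CH:4]CF`, which bears C4 and O7. Look at what has to happen. Partner A has C8 double-bonded to C5, C5 double-bonded to its own oxygen, and a methyl group on C8. Partner B has C4 double-bonded to O7, with a fluoromethyl group on C4. In the product, C8 is joined to C5 and to C4, and O7 is joined to C4 and to C5, so a ring closes. The drawn product is a four-membered ring that keeps a carbonyl group. Two bonds form, C8-C4 and C5-O7, while C8-C5 drops to a single bond and C4-O7 drops to a single bond.

The forecaster reasoned that the central carbon C5 should be strongly electrophilic. The forecaster expected the lone pair on O7 to attack it readily, so C5-O7 should be well advanced at the transition state. The forecaster pictured C8 attacking the aldehyde carbon C4, which would have to pyramidalise. C8-C4 should therefore lag and stay long. On the barrier, the forecaster reasoned that no solvent would be there to stabilise a polar transition state, and that the closing ring would already cost energy. The forecaster concluded that the transition state would be central with C5-O7 well formed, C8-C4 barely formed and the ring still unlike that of the product.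

Now to the calculation. The path runs in one stage. Along that path, the optimised saddle point has C8-C4 at 2.20 Å at the transition state. The forecast of 2.25 Å for C8-C4 was 0.05 Å too long, which counts as a hit. For the new bond to oxygen, the same structure has C5-O7 at 1.90 Å. The forecast of 1.68 Å for C5-O7 was 0.22 Å too short. The finished ring then has C8-C4 at 1.54 Å at the product end of the path and C5-O7 at 1.38 Å.

Energies come next. Unless something else is named, an energy here is an electronic energy at ωB97M-V/def2-TZVP on geometries from B3LYP-D3(BJ)/def2-SVP in the gas phase, and a barrier is counted from the separated molecules. What does it cost to bend the two partners into the shape of the saddle point, and what do they get back from each other? In the calculation, the 17.2 kcal/mol of electronic energy to distort partner A, the 7.0 kcal/mol of electronic energy to distort partner B and the electronic interaction energy of -5.3 kcal/mol between them add up to the barrier of 18.9 kcal/mol in electronic energy above the separated molecules at B3LYP-D3(BJ)/def2-SVP in the gas phase. That sum belongs to the geometry level alone, and the same structures can be priced with other methods. Computed over several methods, the barrier in electronic energy above the separated molecules in the gas phase, always with the saddle point and the minima on both sides as optimised at B3LYP-D3(BJ)/def2-SVP, comes to 18.9 kcal/mol at B3LYP-D3(BJ)/def2-SVP, 22.2 kcal/mol at B3LYP/6-31G(d), 21.3 kcal/mol at B3LYP-D3(BJ)/def2-TZVP, 18.1 kcal/mol at PBE0-D3(BJ)/def2-TZVP and 22.2 kcal/mol at ωB97M-V/def2-TZVP. The blind forecast of 30.0 kcal/mol for the barrier in electronic energy above the separated molecules at ωB97M-V/def2-TZVP//B3LYP-D3(BJ)/def2-SVP in the gas phase was 7.8 kcal/mol too high.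

What remains is the electronic picture of the saddle point, and how much of the bonding change has taken place there. Charges are IAO charges and bond orders are Wiberg bond orders in the IAO basis, at B3LYP-D3(BJ)/def2-SVP. On the orbital side, the gap from the HOMO of partner A to the LUMO of partner B at B3LYP-D3(BJ)/def2-SVP, 4.9 eV, is smaller than the gap from the HOMO of partner B to the LUMO of partner A at B3LYP-D3(BJ)/def2-SVP, 6.5 eV. As for charge, partner A has given up 0.10 e of charge at the transition state, and partner B has taken up 0.10 e of charge at the transition state. The two new bonds show a C8-C4 bond order of 0.34 at the transition state and a C5-O7 bond order of 0.35. The two bonds on their way to single bonds show a C8-C5 bond order of 1.36 and a C4-O7 bond order of 1.42. Measured against the whole change from one end of the path to the other, C8-C4 has made 35% of its change in bond order, and C5-O7 has made 34% of its change in bond order. At the transition state, C8-C4 and C5-O7 are about equally far along. By bond order, the forecast that C8-C4 would lag well behind C5-O7 does not hold. As for where the saddle point lies on the path, the blind forecast that the transition state would be central does not hold: the transition state is early.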